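The question is how high the barrier is for the step `O/C=C\C=[N:3]\[H].[N:5]#[N:1]>>O\C=C/C=[N:3]\[N:5]=[N:1]/[H]` and what its transition state looks like. The forecaster was given the structures, the bonds that change, the level, the medium and what was asked, and it saw no number of the calculation. Partner A is `[H]/[N:3]=C/C=C\O`, which bears N3 and H3, and partner B is `[N:5]#[N:1]`, which bears N1 and N5. Partner A carries a hydroxyl group at one end of its chain and N3, bonded to H3, at the other, with a carbon-carbon double bond and a carbon-nitrogen double bond along the way. Partner B is two nitrogen atoms joined by a triple bond. Two bonds form, N1-H3 and N5-N3, and one breaks, N3-H3, while N5-N1 drops to a double bond. The reacting atoms form a ring of four atoms. The product, `[H]\[N:1]=[N:5]/[N:3]=C\C=C/O`, is an open chain in which N3 is bonded to N5 and the former H3 is bonded to N1.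

From the structures the forecaster reasoned that the step would be costly. The forecaster judged partner B the least willing of small molecules to accept a bond, with a strong triple bond and tightly held lone pairs. Partner B should then be neither a good nucleophile toward N3 nor a good base toward H3. N3 should be only modestly nucleophilic, and H3 should be not especially acidic. The forecaster thought that the hydroxyl group at the far end of the chain would push some electron density toward N3 and soften the cost a little. The ring of four atoms should add a geometric cost, since H3 would be shared between N3 and N1. The forecaster argued that the step should also be strongly uphill, with the new bonds a poor return for the lost triple bond and the lost N3-H3 bond. It inferred a value for the barrier from these costs. The forecaster concluded that a step this uphill should have a late transition state. H3 should already stand closer to N1 than to N3 there. It guessed one length for the forming N1-H3 bond and another for the breaking N3-H3 bond.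

Now the calculation. What follows is electronic energy at ωB97M-V/def2-TZVP on geometries from B3LYP-D3(BJ)/def2-SVP in the gas phase wherever nothing else is named, with each barrier counted from the complex of the two partners. The path has a single stage. Turning to the orbitals of the two partners, the gap from the HOMO of partner B to the LUMO of partner A at B3LYP-D3(BJ)/def2-SVP, 10.9 eV, is larger than the gap from the HOMO of partner A to the LUMO of partner B at B3LYP-D3(BJ)/def2-SVP, 5.5 eV. Bringing each partner into its shape at the saddle point has a price: the electronic distortion energy of partner A at B3LYP-D3(BJ)/def2-SVP in the gas phase, 111.1 kcal/mol, is larger than that of partner B, 6.4 kcal/mol. The two distorted partners then meet with an electronic interaction energy of -17.7 kcal/mol between the two distorted partners at the transition state at B3LYP-D3(BJ)/def2-SVP in the gas phase. The step as a whole comes with a reaction energy of 63.7 kcal/mol in electronic energy between the minima at the two ends of the path at ωB97M-V/def2-TZVP//B3LYP-D3(BJ)/def2-SVP in the gas phase. For the climb, one figure is a 99.7 kcal/mol barrier in electronic energy above the separated molecules at B3LYP-D3(BJ)/def2-SVP in the gas phase. The figure that answers the question is a 94.7 kcal/mol barrier in electronic energy above the complex of the two partners at ωB97M-V/def2-TZVP//B3LYP-D3(BJ)/def2-SVP in the gas phase, and the blind forecast of 65.0 kcal/mol for the barrier in electronic energy above the complex of the two partners at ωB97M-V/def2-TZVP//B3LYP-D3(BJ)/def2-SVP in the gas phase was 29.7 kcal/mol too low.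

Next come the lengths in the ring. For the new bond to H3, the optimised structures have an N1-H3 distance of 1.05 Å at the product end of the path and an N1-H3 distance of 1.16 Å at the transition state. The forecast of 1.22 Å for N1-H3 was 0.06 Å too long, which counts as a hit. The bond that H3 leaves has an N3-H3 distance of 1.03 Å at the reactant end of the path. The saddle point has an N3-H3 distance of 1.62 Å at the transition state, and the forecast of 1.40 Å for N3-H3 was 0.22 Å too short. The link between the partners, N5-N3, has an N5-N3 distance of 1.97 Å and an N5-N3 distance of 1.37 Å at the product end of the path.

What remains is the electron count and the progress of each bond. Bond orders are Wiberg bond orders in the IAO basis and charges are IAO charges, at B3LYP-D3(BJ)/def2-SVP. For the charges, the calculation has N3 with a charge of -0.43 e at the reactant end of the path and N3 with a charge of -0.33 e at the transition state. On the far nitrogen of the ring it has N1 with a charge of 0.01 e at the reactant end of the path and N1 with a charge of -0.14 e at the transition state. Partner A has given up 0.12 e of charge at the transition state, and partner B has taken up 0.12 e of charge at the transition state. The two bonds at H3 carry a bond order of 0.62 for N1-H3 at the transition state and a bond order of 0.29 for N3-H3. The two nitrogen-nitrogen bonds carry a bond order of 0.60 for N5-N3 and a bond order of 2.35 for N5-N1. N1-H3 has made 69% of its change in bond order, and N3-H3 has made 70% of its change in bond order. N5-N3 has made 53% of its change in bond order. N3-H3 and N1-H3 are about equally far along at the transition state. On average the three forming and breaking bonds stand at 64% of their change in bond order at the transition state. On the look of the saddle point, the blind forecast that the transition state would be late holds: the saddle point is late.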